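Bonds to make in `N#CC[N:5]=[N+:7]=[N-:8].CC[C:2]#[C:4]C>>CC[c:2]1[n:8][n:7][n:5](CC#N)[c:4]1C`: N5-C4 and N8-C2, with none to break.

As drawn, from left to right, this step is a 1,3-dipolar cycloaddition of an azide to an alkyne.

The azide is `N#CC[N:5]=[N+:7]=[N-:8]`, a chain of three nitrogens, N5, N7 and N8, with the formal plus charge on N7 and the formal minus charge on N8. N5 is the substituted end of the chain and carries a cyanomethyl group, while N8 is the terminal nitrogen and carries no substituent. The alkyne is `C[C:4]#[C:2]CC`, five carbons long, with the triple bond between C2 and C4. C2 bears an ethyl group and C4 bears a methyl group. The new bonds join the two ends of the nitrogen chain to the two alkyne carbons, closing a five-membered ring of C2, N8, N7, N5 and C4 in the triazole `CC[c:2]1[n:8][n:7][n:5](CC#N)[c:4]1C`. C4-C2 is drawn as a triple bond in the alkyne and as a ring bond in the product. In that ring, the methyl-bearing C4 stands next to the cyanomethyl-bearing N5, and the ethyl-bearing C2 stands next to the unsubstituted N8.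

Every structure stays as optimised in the gas phase; a solvent model changes the energy alone; every barrier here is an electronic energy at B3LYP-D3(BJ)/def2-SVP; as its zero a barrier has the separated molecules. The barrier of this step is 15.8 kcal/mol in a conductor-like polarizable continuum model of acetonitrile, 15.2 kcal/mol in the SMD (solvation model based on density) continuum model of acetonitrile; that makes a shift of -0.6 kcal/mol. With 465 steps of this class counted, the barrier shifts by a median of -1.1 kcal/mol, in eight of ten steps by -1.3 kcal/mol to -0.8 kcal/mol; this step, itself counted, lies above that span. Where a further step of this class comes in, take 1.1 kcal/mol off the value in the conductor-like model of acetonitrile, and the result estimates that step's barrier in the SMD model of acetonitrile; the margin that goes with the estimate is 0.3 kcal/mol, the span's greatest distance from the median; the margin is as wide as the shift scatters in the class and says nothing of a model's accuracy. Taking this step as the case, 15.8 kcal/mol less 1.1 kcal/mol is 14.7 kcal/mol; the barrier computed in the SMD model of acetonitrile is 15.2 kcal/mol, so that 0.5 kcal/mol lies between the two, outside the margin; with nothing taken off the gap would be 0.6 kcal/mol.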